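Which bonds have to be made and broken in the step `[Cl:5][C:7][Cl:1].O=C(C(F)(F)F)[C:9]#[C:6]c1ccccc1>>O=C(C(F)(F)F)[C:9]1=[C:6](c2ccccc2)[C@:7]1([Cl:5])[Cl:1]`, and how high is its barrier? As drawn, from left to right, this step is an addition of a singlet carbene to an alkyne (a cyclopropene forms). C7-C9 and C7-C6 have to be made: two bonds form, and they join C7 to each of the two alkyne carbons. No bond breaks as drawn. C9-C6 drops to a double bond. The molecule that brings C7 is dichlorocarbene, `[Cl:5][C:7][Cl:1]`: a single carbon with two bonds, one to Cl5 and one to Cl1, and with no hydrogen. The other molecule, `O=C([C:9]#[C:6]c1ccccc1)C(F)(F)F`, is an alkyne whose triple bond joins C6 and C9. Neither of these two carbons bears hydrogen, and they carry different groups. C6 bears a phenyl group, an unsubstituted six-membered ring. C9 bears a carbonyl carbon, which has its oxygen and a trifluoromethyl group, and the whole substituent at C9 is a trifluoroacetyl group. Neither molecule carries a formal charge. The carbonyl group, the trifluoromethyl group and the phenyl ring stand as drawn on both sides of the arrow. New in the product is a three-membered ring of C7, C9 and C6, with the double bond between C9 and C6 inside it: C7 is now a ring carbon with four single bonds that bears Cl5 and Cl1, C6 bears the phenyl group, and C9 bears the trifluoroacetyl group. The geometries come from B3LYP-D3(BJ)/def2-SVP; the barriers, electronic energies in the gas phase, count from the complex of the two partners. A complex of the two molecules lies 6.2 kcal/mol below them at B3LYP-D3(BJ)/def2-SVP, and the saddle point 2.6 kcal/mol below them: counted from the separated molecules the barrier would be negative, so the barriers here count from the complex. Keep basis-set superposition in mind: with a double-zeta basis, partners that sit close use each other's basis functions, so the complex and the saddle point both come out a few kcal/mol too low relative to the separated molecules. The barrier of this step: 3.6 kcal/mol at B3LYP-D3(BJ)/def2-SVP; 6.3 kcal/mol at ωB97M-V/def2-TZVP; the move, +2.7 kcal/mol. In its class, 111 steps computed alike, the same change comes to +3.5 kcal/mol in the median and to between +2.4 kcal/mol and +5.5 kcal/mol in eight of ten: this step lies inside that span. In eight of ten or more of these steps the class's median, added to the barrier at B3LYP-D3(BJ)/def2-SVP, gave the barrier at ωB97M-V/def2-TZVP to within 2.0 kcal/mol: on a next step of the class computed alike allow for that much. For this step too the sum came within the allowance: 7.1 kcal/mol, 0.8 kcal/mol from its barrier at ωB97M-V/def2-TZVP; with nothing added the two barriers lie 2.7 kcal/mol apart; this step is itself among the 111 steps counted.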